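`C[C:2]1(C)[O:7][CH:1]=[C:4]1c1ccc(Br)cc1`

Working through this one from the drawing. C2 is a quaternary carbon: it carries two methyl groups and is bonded to O7 and C4. C4 carries the bromophenyl ring, with the bromine para to the point of attachment. C1 carries one hydrogen and is bonded to O7. The reactant holds a four-membered ring, and the step as drawn is `C[C:2]1(C)[O:7][CH:1]=[C:4]1c1ccc(Br)cc1>>C[C:2](C)=[C:4](c1ccc(Br)cc1)[CH:1]=[O:7]`.

The step drawn here, read from left to right, is a four-electron ring opening of a 2H-oxete.

Bookkeeping from the two drawings. One bond breaks: O7-C2. No new pair of atoms gets a bond. The drawn changes elsewhere are among the atoms already joined: O7-C1 rises to a double bond, C4-C2 rises to a double bond, and C1-C4 drops to a single bond. On the product side, C1 is an aldehyde carbon that keeps its hydrogen, and the two methyl groups stay on C2, now an alkene carbon.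

The open questions for me: how far does O7-C2 stretch at the saddle point, how far has each of the four bonds moved there, and does charge gather on O7 as that bond goes? Then, how high is the climb, and where does the step end?

Definitions, for later: the charges are IAO charges and the bond orders are of Wiberg's kind, in the IAO basis, at B3LYP-D3(BJ)/def2-SVP.

Start with the breaking bond. The reactant has an O7-C2 distance of 1.50 Å at the reactant end of the path, and the saddle point of the calculation has an O7-C2 distance of 2.09 Å at the transition state. That stretched bond shows a bond order of 0.41 for O7-C2, and O7-C2 has covered 58% of the way to its product bond order. The three neighbouring bonds show a bond order of 1.43 for O7-C1, a bond order of 1.14 for C4-C2 and a bond order of 1.42 for C1-C4. This is a central transition state. The path runs in one stage.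

Now the charges on the two atoms of the breaking bond. The optimised reactant starts from a charge of -0.37 e on O7 at the reactant end of the path and a charge of 0.26 e on C2. Along the path these two atoms arrive at a charge of -0.45 e on O7 at the transition state and a charge of 0.27 e on C2.

On to the height. For all energies, the level is ωB97X-D/def2-TZVP//B3LYP-D3(BJ)/def2-SVP in the gas phase and the energies are given in electronic energy, unless something else is named; a barrier is counted from the minimum at the reactant end of the path. In the calculation, keeping the structures of the saddle point and of the minima on both sides as B3LYP-D3(BJ)/def2-SVP gave them, the barrier in electronic energy above the minimum at the reactant end of the path in the gas phase is 24.4 kcal/mol at B3LYP-D3(BJ)/def2-SVP, 24.7 kcal/mol at B3LYP/6-31G(d), 28.2 kcal/mol at PBE0-D3(BJ)/def2-SVP, 28.1 kcal/mol at ωB97M-V/def2-TZVP and 28.3 kcal/mol at ωB97X-D/def2-TZVP.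

Does a continuum medium change the height?

Going from the gas phase to a conductor-like polarizable continuum model of acetonitrile at B3LYP-D3(BJ)/def2-SVP, in electronic energy, lowers the barrier, counted from the reactant at its lowest located minimum, by 2.1 kcal/mol. Going from the gas phase to a conductor-like polarizable continuum model of toluene at B3LYP-D3(BJ)/def2-SVP, in electronic energy, lowers the barrier, counted from the reactant at its lowest located minimum, by 1.1 kcal/mol.

Where does the step end? The aldehyde product closes the path with a reaction energy between the minima at the two ends of the path, in electronic energy at ωB97X-D/def2-TZVP//B3LYP-D3(BJ)/def2-SVP in the gas phase that comes to -16.5 kcal/mol.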